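The bonds to make and break carry their labels in the step as drawn: `C(c1cc(O)c(OC[CH:4]=[CH2:3])[c:1]c1CC)[C@H]([C@@H](C)Cc1c(CC)cc(c(O)c1)O)C>>C[C@@H](Cc1cc(c(O)cc1CC)O)[C@H](C)Cc1c(CC)[c:1]2[CH2:3][CH:4]COc2c(O)c1`. I count one bond forming, C3-C1. I count none breaking outright. C3-C4 falls to a single bond. The drawing shows an attack of an aryl radical on an allyl group that closes a six-membered ring.

Now the neighbours. C1 is the radical carbon of the ring. It is bonded to two ring carbons, one bearing the allyl oxygen and one bearing an ethyl group. C3 is the terminal methylene of the allyl group. C4 carries one hydrogen and the methylene joined to oxygen. In the product, C4 holds the unpaired electron and C3 is a methylene inside the new ring.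

Two questions stand open. How close are C3 and C1 in the transition structure, and how much has C3-C4 stretched there? How high is the climb, and where does the step finish?

I take the double bond as my reference: C3-C4 measuring 1.32 Å at the path's reactant end. Turning to the two bonds, the computation returns C3-C1 of length 2.31 Å in the transition state, next to C3-C4 measuring 1.35 Å at the saddle. In the closed ring I get C3-C1 measuring 1.52 Å in the path's last minimum, next to C3-C4 measuring 1.48 Å at the path's end.

Now the energies. I need one convention: the zero is the starting minimum, in gas-phase electronic energy. Energies and coordinates were obtained with OrbMol v2, a neural network potential. The computation gives a barrier that comes to 7.5 kcal/mol. I finish the step with a reaction energy of -37.3 kcal/mol between the two end minima. A single initial conformer underlies the barrier. The potential approximates ωB97M-V in def2-TZVPD.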